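`c1cc(/[N:6]=[CH:7]/[C:8]2=[C:3]([CH3:2])CCCC2)co1>>c1cc([NH:6]/[CH:7]=[C:8]2/CCCC[C:3]2=[CH2:2])co1`

`CC/[N:6]=[CH:7]/[C:8]1=[C:3]([CH3:2])CCCC1>>CC[NH:6]/[CH:7]=[C:8]1/CCCC[C:3]1=[CH2:2]`

Taken from left to right as drawn, each of the two reactions is a [1,5] sigmatropic shift of hydrogen from a methyl group, cis to the imine carbon and facing the lone pair of nitrogen, to the nitrogen of a 1-azadiene, giving a dienamine.

Both reactions are built on the same six-membered carbon ring, in which C3 and C8 are neighbours. On the left-hand side of each stands an imine: C3 carries the methyl carbon C2 with its hydrogen H2, C8 carries the imine carbon C7, and C7 is doubly bonded to N6. On the right-hand side of each stands a dienamine, with the former H2 on N6 and C2 as a methylene end on the ring. The bonds that change are the same in the two reactions. H2-N6 is the new bond on the right-hand side, and H2-C2 is gone. C2-C3 rises to a double bond, and so does C8-C7. C3-C8 drops to a single bond, and C7-N6 drops to a single bond. The one group that is changed is the substituent on N6. The 3-furyl member has a furan ring there, bonded through a ring carbon; the ethyl member has an ethyl group, bonded through its methylene carbon. On both sides of both reactions, this group stands directly on N6, an atom whose bonds change.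

Right-hand side less left-hand side, taken between the reactant and the product, each at its lowest located minimum: that is either member's reaction energy; at neither level is a structure relaxed again: reactants and products stand as optimised at B3LYP-D3(BJ)/def2-SVP; gas phase and electronic energy are common to the four reaction energies; lower means more negative or less positive, and a lower member is named only where the two differ by more than 1.0 kcal/mol.

The reaction energies at B3LYP/def2-SVP are 4.6 kcal/mol (the 3-furyl member) and 3.9 kcal/mol (the ethyl member), 0.7 kcal/mol from each other: no lower member is named.

For the reaction energy at B3LYP-D3(BJ)/def2-SVP the calculation returns 4.2 kcal/mol for the 3-furyl member and 3.1 kcal/mol for the ethyl member; the two differ by 1.1 kcal/mol, with the ethyl member the lower.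

Run the ethyl member's reaction forwards and the 3-furyl member's backwards, on paper: the energy of that exchange is the ethyl member's reaction energy less the 3-furyl member's.

Putting B3LYP-D3(BJ)/def2-SVP in place of B3LYP/def2-SVP shifts the 3-furyl member's reaction energy by -0.4 kcal/mol and the ethyl member's by -0.8 kcal/mol; with its sign, the difference is -0.7 kcal/mol before and -1.1 kcal/mol after the change, 0.4 kcal/mol apart.

For 163 counted pairs from 135 reactions of the class, one reaction energy shifts by 0.5 kcal/mol and a pair's difference by 0.3 kcal/mol (median sizes); in eight pairs out of ten the difference changes by 1.1 kcal/mol at most; for the 123 pairs that can be ranked at B3LYP/def2-SVP, the ranking at B3LYP-D3(BJ)/def2-SVP is the same in 104, reversed in none and too close to call in 19; this pair is one of the pairs counted for the class.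

If a pair is a new one of this class, the difference at B3LYP/def2-SVP is kept as the estimate at B3LYP-D3(BJ)/def2-SVP, with 1.1 kcal/mol either way covering eight cases out of ten; the ranking is kept in 104 of 123 ranked pairs; a difference changes by 0.3 kcal/mol in the median, a reaction energy on its own shifts by 0.5 kcal/mol: more, though not twice as much; what is measured is the change of level, not the error of either level.

For this pair the rule is off by 0.4 kcal/mol, a miss within the 1.1 kcal/mol that covers eight pairs in ten; at B3LYP/def2-SVP no lower member can be named, while at B3LYP-D3(BJ)/def2-SVP the ethyl member lies lower.

How often such an estimate holds was counted on some computed cases of the class; for further cases it may hold less often.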